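Seeing `C[CH2:5]C[C@H:3](C)[O:1]N` set against `C[C@@H:5]1C[C@@H:3]1C` and `N[OH:1]`, the forecaster thought of a concerted elimination across three carbons. The drawn structures fix what has to happen. The C3-O1 bond breaks and the C5-H5 bond breaks. The C3-C5 bond forms and the O1-H5 bond forms. The carbon product holds a ring of three carbons, and the oxygen leaves with its amino group and the hydrogen taken from the chain.

The forecaster reasoned that a hydrogen passed across a four-centre array would be poorly aligned. It reasoned further that the two carbons would have to approach at an angle that the chain does not like. The amino group on oxygen was thought to make the oxygen a reasonable leaving group, and the methyl groups were expected to steady positive charge on the carbon that gives up the oxygen. In the forecaster's view neither effect could pay for the geometric penalty, so the barrier was expected to be very high. The forecaster argued that the carbon would have to turn nearly planar and cationic ahead of ring closure, so the carbon-oxygen bond should be stretched substantially at the saddle point. The hydrogen was expected to lie roughly midway on its passage toward oxygen, with its bond to carbon elongated. The forecaster assumed that the balance of bonds exchanged would put the saddle point near the middle of the path, and its guess for the transition state was central.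

The optimised saddle point joins the reacting atoms in a ring of four atoms and has a single imaginary frequency of 1594i cm-1. Within that vibration, O1-H5 makes up 52% of the stretching of the four forming and breaking bonds in the imaginary mode, and C5-H5 makes up 48% of the stretching of the four forming and breaking bonds in the imaginary mode. The geometry comes next, beginning with the bond to the leaving group. The reactant minimum has a C3-O1 distance of 1.43 Å at the reactant end of the path, and the saddle point has a C3-O1 distance of 2.61 Å at the transition state. On this separation, the forecast of 2.05 Å for C3-O1 was 0.56 Å too short. The bond to the migrating hydrogen starts from a C5-H5 distance of 1.10 Å at the reactant end of the path, and the calculation places a C5-H5 distance of 1.30 Å at the transition state. The forecast of 1.45 Å for C5-H5 was 0.15 Å too long, which counts as a hit. The two new contacts stand at an O1-H5 distance of 1.35 Å and a C3-C5 distance of 2.08 Å.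

How far has each bond come? For this question, by bond order is meant the Wiberg bond order in the IAO basis, by charge the IAO charge, at B3LYP-D3(BJ)/def2-SVP. At the saddle point, C3-O1 has covered 77% of the way to its product bond order at the transition state, while C5-H5 has covered 44% of the way to its product bond order. For the forming bonds, O1-H5 has covered 38% of the way to its product bond order, and C3-C5 has covered 30% of the way to its product bond order. As for the sequence, along the path C3-O1 changes before C5-H5, and along the path C5-H5 and O1-H5 change together. In overall form, the path runs in two stages through a single transition state, with no minimum between them. The oxygen carries -0.34 e on O1 at the reactant end of the path and -0.56 e on O1 at the transition state. Over the whole set, on average the four forming and breaking bonds stand at 47% of their change in bond order. Regarding the place of the saddle point on the path: the blind forecast that the transition state would be central holds: this is a central transition state.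

The height of the climb remains. For the energies, what follows is electronic energy at ωB97M-V/def2-TZVP on geometries from B3LYP-D3(BJ)/def2-SVP in the gas phase wherever nothing else is named, with each barrier counted from the minimum at the reactant end of the path. The step ends with a reaction energy of 16.5 kcal/mol in electronic energy between the minima at the two ends of the path at ωB97M-V/def2-TZVP//B3LYP-D3(BJ)/def2-SVP in the gas phase. The geometry level itself yields an 84.0 kcal/mol barrier in electronic energy above the minimum at the reactant end of the path at B3LYP-D3(BJ)/def2-SVP in the gas phase. A second functional on the same structures gives a 91.5 kcal/mol barrier in electronic energy above the minimum at the reactant end of the path at M06-2X/def2-TZVP//B3LYP-D3(BJ)/def2-SVP in the gas phase. The reference functional arrives at an 89.9 kcal/mol barrier in electronic energy above the minimum at the reactant end of the path at ωB97M-V/def2-TZVP//B3LYP-D3(BJ)/def2-SVP in the gas phase. Against this value, the blind forecast of 68.0 kcal/mol for the barrier in electronic energy above the minimum at the reactant end of the path at ωB97M-V/def2-TZVP//B3LYP-D3(BJ)/def2-SVP in the gas phase was 21.9 kcal/mol too low.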